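Put yourself where the forecaster stood. It could see the structures, the bonds that change, the level and the medium, and it could see no number from the calculation. You start from the same place, so here is the step as drawn: `C[S@:4]([CH2:1][CH:9]=[CH2:8])=[N:6]S(=O)(=O)C1CCC1>>C[S:4][N:6](S(=O)(=O)C1CCC1)[CH2:8][CH:9]=[CH2:1]`.

As drawn, from left to right, this step is a [2,3] rearrangement of an allyl sulfilimine to an N-allyl sulfenamide.

Read the left side with me. S4 carries a methyl group, the allyl chain through C1, and a double bond to N6, and N6 carries the sulfonyl group. What has to change on the way to the right side? C8-N6 is a new bond and C1-S4 is lost, while C9-C1 rises to a double bond and C8-C9 and S4-N6 each drop to a single bond.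

What can you reason from that alone? The forecaster reasoned that a carbon-sulfur bond to a positively polarized sulfur would be weak and long, and that the new carbon-nitrogen bond would be strong. The sulfonyl group should make the nitrogen a somewhat weaker nucleophile, but it should also stabilize the negative charge on that nitrogen in the reactant. The forecaster mistakenly judged that these two effects would balance, though both tend to raise the barrier, and it guessed a figure for the barrier on that supposed balance. And where would the saddle sit? The forecaster argued that a strongly exothermic step with a weak breaking bond should reach its transition state early. The forecaster pictured C1-S4 as stretched at that point and C8-N6 as still some way from bonding distance. It guessed a distance for each of these two bonds.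

Now turn to the calculation, and fix the terms for everything that comes. The level is ωB97M-V/def2-TZVP//B3LYP-D3(BJ)/def2-SVP in the gas phase, the energies are given in electronic energy and a barrier is counted from the reactant at its lowest located minimum, unless something else is named.

What does the whole step release? Across the step, the calculation puts a -19.1 kcal/mol reaction energy between the reactant and the product, each at its lowest located minimum, in electronic energy at ωB97M-V/def2-TZVP//B3LYP-D3(BJ)/def2-SVP in the gas phase.

And how high is the climb? Look at how the answer moves from one method to the next. One set of structures, the saddle point and the minima on both sides as optimised at B3LYP-D3(BJ)/def2-SVP, gives a barrier in electronic energy above the reactant at its lowest located minimum in the gas phase of 12.4 kcal/mol at B3LYP-D3(BJ)/def2-SVP, 15.0 kcal/mol at PBE0-D3(BJ)/def2-SVP, 18.0 kcal/mol at ωB97X-D/6-311+G(d,p), 20.7 kcal/mol at ωB97X-D/def2-TZVP and 20.5 kcal/mol at ωB97M-V/def2-TZVP. The blind forecast of 22.0 kcal/mol for the barrier in electronic energy above the reactant at its lowest located minimum at ωB97M-V/def2-TZVP//B3LYP-D3(BJ)/def2-SVP in the gas phase was 1.5 kcal/mol too high, which counts as a hit.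

Next, the geometry of the saddle point. Take the sulfur side, where you begin with C1-S4 measuring 1.90 Å at the reactant end of the path and arrive at C1-S4 measuring 2.38 Å at the transition state. The forecast of 2.35 Å for C1-S4 was 0.03 Å too short, which counts as a hit.

Then cross to the nitrogen side, where the finished bond has C8-N6 measuring 1.47 Å at the product end of the path and the bond in the making has C8-N6 measuring 2.39 Å at the transition state. The forecast of 2.25 Å for C8-N6 was 0.14 Å too short, which counts as a hit.

Distances are one measure, so how far have the bonds come in electronic terms? Charges are IAO charges and bond orders are Wiberg bond orders in the IAO basis, at B3LYP-D3(BJ)/def2-SVP. For the two bonds on the drawn list of changes, you find a C8-N6 bond order of 0.24 at the transition state and a C1-S4 bond order of 0.41. Inside the allyl chain, the optimised structure has a C9-C1 bond order of 1.39 and a C8-C9 bond order of 1.58.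

How many stages does the path have? The path has a single stage. And what about the sequence along it? Along the path C8-N6 lags behind C1-S4.

Now put those bond orders on a scale that you can compare. C8-N6 has covered 24% of the way to its product bond order at the transition state, and C1-S4 has covered 50% of the way to its product bond order. On average the two forming and breaking bonds stand at 37% of their change in bond order. The blind forecast that the transition state would be early holds: the transition state is early.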